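`CN(C)C(=O)[CH:9]=[N+:1]=[N-:5].C1COC([C:7]#[CH:3])O1`

Two bonds have to be made in this step, C9-C3 and N5-C7, and you can read both from the reaction as drawn: `CN(C)C(=O)[CH:9]=[N+:1]=[N-:5].C1COC([C:7]#[CH:3])O1>>CN(C)C(=O)[C@H:9]1[N:1]=[N:5][C:7](C2OCCO2)=[CH:3]1`. The step drawn here, read from left to right, is a 1,3-dipolar cycloaddition of a diazo compound to an alkyne.

Take the left side atom by atom. In the diazo compound, C9 bears one hydrogen and the dimethylamide group, and it is double-bonded to N1. N1 carries the formal positive charge and is double-bonded to N5, which carries the formal negative charge. In the alkyne, C7 and C3 share the triple bond; C3 bears a hydrogen, and C7 bears a five-membered ring of three carbon atoms and two oxygen atoms.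

Now draw the new connections. C9 joins C3 and N5 joins C7, so a ring closes through C9, N1, N5, C7 and C3, five atoms in all. No bond is drawn as breaking, and no atom leaves. You do see C9-N1 drop to a single bond, and C3-C7 go from triple to double. C9 keeps its hydrogen and its dimethylamide group, C3 keeps its hydrogen, and C7 keeps its ring. On the right, the formal charges on N1 and N5 are gone.

You need two conventions now. Throughout, energies are given in electronic energy at B3LYP-D3(BJ)/def2-SVP in the gas phase and a barrier is counted from the complex of the two partners, unless something else is named. For the bonds, the bond orders are of Wiberg's kind, in the IAO basis.

Follow the path from the reactant end, and keep your eye on C9-C3 and N5-C7. 26% of the way along the stretch of the path in which the bonds change, the electronic energy at B3LYP-D3(BJ)/def2-SVP in the gas phase lies 20.4 kcal/mol above the complex of the two partners; C9-C3 measures 2.28 Å (bond order 0.23), N5-C7 measures 2.33 Å (0.20).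

Where does the transition state lie? The transition state lies at 32% of the stretch of the path in which the bonds change.

How high does it stand? The climb comes out as a barrier of 21.0 kcal/mol at B3LYP-D3(BJ)/def2-SVP in the gas phase, in electronic energy, above the complex of the two partners. Beside that stands a barrier of 22.7 kcal/mol at ωB97M-V/def2-TZVP//B3LYP-D3(BJ)/def2-SVP in the gas phase, in electronic energy, above the complex of the two partners.

At the transition state the reacting atoms form a ring of five atoms, and the carbonyl group on C9 is s-trans, with its oxygen on the side of its bond to C9 away from the double bond C9-N1.

How far have the two forming bonds come at that point? At the transition state the two forming bonds stand, on average, at 28% of their change in bond order; under 40% counts as early and over 60% as late, so it is early; the per cent of the stretch measures something else, the place on the way. Along the path the bonds change in one stage.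

Go on now to C9-C3 and N5-C7 once more. 49% of the way along the stretch of the path in which the bonds change, the electronic energy at B3LYP-D3(BJ)/def2-SVP in the gas phase lies 15.8 kcal/mol above the complex of the two partners; C9-C3 measures 1.99 Å (bond order 0.59), N5-C7 measures 2.11 Å (0.49). The point at 49% of that stretch is not the path's end: its energy stands 59.5 kcal/mol above the minimum at the product end of the path. The calculation gives a reaction energy of -43.7 kcal/mol at B3LYP-D3(BJ)/def2-SVP in the gas phase, in electronic energy, between the minima at the two ends of the path.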